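Let us start with what is drawn on the board. The reactant is `C1CC1/[C:2](=[CH:3]/[CH:6]=[CH2:9])[CH:8]=[CH2:7]`, an open chain of six carbons running C7, C8, C2, C3, C6, C9. A cyclopropyl ring hangs on C2, and nothing but hydrogen sits on the other five carbons. C7 and C9 are the two methylene ends. The product is `C1CC1[C:2]1=[CH:8][CH2:7][CH2:9][CH:6]=[CH:3]1`, a six-membered ring that still carries the cyclopropyl group on C2.

Now the bonds. C9-C7 forms, and that closes the ring. C6-C3 rises to a double bond, and C2-C8 rises to a double bond. C9-C6 drops to a single bond, C3-C2 drops to a single bond, and C8-C7 drops to a single bond.

What would one say from the structures alone? We have a blind forecast to go by. The forecaster reasoned that the two vinyl arms stand on the same side of the middle double bond, so the ends could meet by rotation about single bonds. The forecaster thought that the cyclopropyl group, remote from the new bond, should matter only slightly for the barrier. It reasoned that the carbon bearing this group would stay trigonal throughout. The barrier was therefore expected to lie close to that of an unsubstituted chain of this kind. On the position of the saddle point, the forecaster pictured a new bond still partial and an alternation about midway through its inversion, so it should be central. The forecaster judged that the whole reorganisation would happen in a single sweep, with no intermediate.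

Now we walk the path from the reactant end, and we need our conventions. For the energies: unless something else is named, an energy here is an electronic energy at B3LYP-D3(BJ)/def2-SVP in the gas phase, and a barrier is counted from the minimum at the reactant end of the path. For the bonding, the bond orders are of Wiberg's kind, in the IAO basis.

We keep our eyes on the two methylene ends and the gap between them. On the way up, 25% into the stretch of the path in which the bonds change, the electronic energy at B3LYP-D3(BJ)/def2-SVP in the gas phase stands at 17.4 kcal/mol above the minimum at the reactant end of the path; C9-C7 is 2.47 Å long (bond order 0.19).

Where does the top of the hill sit? In the calculation, the transition state lies at 45% of the stretch of the path in which the bonds change. On that location, the blind forecast that the transition state would be central holds: judged by how far the bond changes have come, the transition state is central.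

How high is it? The climb comes out as a 21.2 kcal/mol barrier in electronic energy above the minimum at the reactant end of the path at B3LYP-D3(BJ)/def2-SVP in the gas phase. A single-point energy on the same geometry yields a 24.3 kcal/mol barrier in electronic energy above the minimum at the reactant end of the path at ωB97M-V/def2-TZVP//B3LYP-D3(BJ)/def2-SVP in the gas phase. The blind forecast of 29.0 kcal/mol for the barrier in electronic energy above the minimum at the reactant end of the path at B3LYP-D3(BJ)/def2-SVP in the gas phase was 7.8 kcal/mol too high.

Beyond the top we look again at the same pair of carbons, now on the product side. There, 77% into the stretch of the path in which the bonds change, the electronic energy at B3LYP-D3(BJ)/def2-SVP in the gas phase stands at 7.1 kcal/mol above the minimum at the reactant end of the path; C9-C7 is 1.92 Å long (bond order 0.85).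

What remains is the manner in which the six bonds change. The blind forecast that the path would run in one stage holds: along the path the bonds change in one stage.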